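Which bonds change in `CCOC(=O)[C:1](=[CH2:4])[CH2:6][N:3]=[N+:8]=[N-:2]>>CCOC(=O)[C:1]([CH2:4][N:2]=[N+:8]=[N-:3])=[CH2:6]`, and how high is the barrier of this step at two kinds of calculation?

The bond to make is N2-C4, and the bond to break is N3-C6. The step drawn here, read from left to right, is a [3,3]-sigmatropic shift of an allylic azide (Winstein rearrangement). The molecules on the two sides of this step are the same, though atoms have changed places: the step is degenerate.

The molecule on the left is an ethyl ester. Its carbonyl carbon is attached to C1, an alkene carbon that carries two further carbons: C4, a methylene end joined to C1 by the double bond, and C6, a methylene group joined to C1 by a single bond. C6 bears the azide through N3. The azide is a chain of three nitrogens: N3 is bonded to carbon, N8 in the middle carries the positive formal charge, and N2 at the free end carries the negative one. Read along the atoms, the reacting chain runs N2, N8, N3, C6, C1, C4, with N2 and C4 at its two ends. In the product C4 bears the azide through N2, and N3 is the free end with the negative formal charge. C1-C4 drops to a single bond, C6-C1 rises to a double bond, and C6 is the new methylene end.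

Geometries from B3LYP-D3(BJ)/def2-SVP; on them electronic energies in the gas phase, barriers from the reactant at its lowest located minimum. Between B3LYP/def2-SVP and B3LYP-D3(BJ)/def2-SVP this step's barrier moves by -0.7 kcal/mol: from 27.4 kcal/mol to 26.7 kcal/mol. In its class the 141 steps computed alike have a median move of -2.5 kcal/mol; eight of ten of those steps lie between -3.1 kcal/mol and -1.7 kcal/mol: this step lies over the upper end of that span. The B3LYP-D3(BJ)/def2-SVP barrier of a next step computed alike is estimated from its B3LYP/def2-SVP barrier by adding the class's median, and 0.8 kcal/mol is the allowance: in eight of ten cases or more a counted step stayed within the allowance. By themselves this step's two barriers differ by 0.7 kcal/mol; counting the median in, the sum is 24.9 kcal/mol, the distance 1.8 kcal/mol: outside the allowance; on this step the median added makes the miss larger, not smaller. This step is itself among the 141 steps counted.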